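In the reaction as drawn, `C1CCN([CH2:3]/[CH:9]=[CH:1]\[CH:2]=[CH2:6])C1>>C1CCN(/[CH:3]=[CH:9]/[CH:1]=[CH:2]\[CH3:6])C1`, a pyrrolidine nitrogen sits on the methylene carbon C3, and C3 also carries the hydrogen H3 and a second hydrogen. As drawn, from left to right, this step is a [1,5]-sigmatropic hydrogen shift. The pyrrolidine ring has five members, four methylene groups and the nitrogen, and that nitrogen bears no hydrogen. Next to C3 stands C9, and the carbon chain runs C3, C9, C1, C2, C6. C9 and C1 share a double bond, drawn cis, with C3 and C2 on one side of it. C2 and C6 share the other double bond of the diene, and C6 is a methylene end. C9, C1 and C2 each bear one hydrogen and no other substituent, and the molecule carries no formal charge.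

The hydrogen H3 is the atom that changes its partner: H3-C3 breaks and H3-C6 forms. Along the chain, C3-C9 rises to a double bond, C9-C1 drops to a single bond, C1-C2 rises to a double bond and C2-C6 drops to a single bond. No bond to the nitrogen and no bond within the pyrrolidine ring stands among those that change, and the five chain carbons keep their sequence.

New in the product is a methyl group at C6, which holds the former H3. C3 now bears the nitrogen, one hydrogen and a double bond to C9, drawn trans, with the nitrogen and C1 on opposite sides. The new double bond between C1 and C2 is drawn cis, with C9 and C6 on one side.

Barriers from the reactant at its lowest located minimum, in electronic energy, in the gas phase, on geometries optimised at B3LYP-D3(BJ)/def2-SVP. This step's barrier is 28.4 kcal/mol at B3LYP-D3(BJ)/def2-SVP and 30.9 kcal/mol at B3LYP-D3(BJ)/def2-TZVP: it moves by +2.5 kcal/mol. Of its class 502 steps are computed alike: for them that move has a median of +1.4 kcal/mol, and eight of ten lie between +0.7 kcal/mol and +1.9 kcal/mol: this step lies over the upper end of that span. What to allow for on a next step of this class computed alike: 0.7 kcal/mol around the barrier at B3LYP-D3(BJ)/def2-SVP with the class's median added, as in eight of ten or more of these steps. Tried on this step: 29.8 kcal/mol expected, 30.9 kcal/mol found at B3LYP-D3(BJ)/def2-TZVP: off by 1.1 kcal/mol, outside the allowance.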